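Consider what the forecaster had in front of it in this case: the two structures, the bonds that change, the level, the medium and the question. It had no number of the calculation, so it saw no energy, no length and no orbital. The step is drawn as `c1ccc([N-:3][N+:4]#[CH:7])cc1.C1CC1[C:8]#[CH:5]>>c1ccc(-[n:3]2[n:4][cH:7][cH:5][c:8]2C2CC2)cc1`. As drawn, from left to right, this step is a 1,3-dipolar cycloaddition of a nitrile imine to an alkyne. Partner A is `[CH:7]#[N+:4][N-:3]c1ccccc1`, which bears N3, N4 and C7, and partner B is `[CH:5]#[C:8]C1CC1`, which bears C5 and C8. The drawing places a formal negative charge on N3 and a formal positive charge on N4. N3 carries the phenyl group, and C7 carries one hydrogen and is triply bonded to N4. In the other molecule, C5 carries one hydrogen, C8 carries the cyclopropyl group, and the two carbons are triply bonded to each other. Two bonds form, C7-C5 and N3-C8, and the ring of the product has five atoms. What the drawing leaves open is how far each new bond has come at the saddle point and how high that saddle point stands.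

The forecaster reasoned that closing this ring would release a great deal of energy. The transition state should then sit early on the path. The forecaster expected the two forming bonds to advance unequally. It reasoned that C7 should be the more nucleophilic and polarizable end of the dipole. C5, with a hydrogen as its one substituent, should be the site of first contact. The forecaster thought that the phenyl group on N3 would spread the negative charge and delay N3-C8. At the transition state, C7-C5 was expected to be considerably shorter than N3-C8. For the height of the barrier, the forecaster judged this dipole to be highly reactive. It assumed that the phenyl group would add little to the barrier. The forecaster concluded with a single figure, counted from the complex of the two partners.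

The calculation speaks to these points in turn, beginning with the geometry. It locates a saddle point with a single imaginary frequency of 378i cm-1, and the reacting atoms form a ring of five atoms there. Concerning the carbon-carbon contact, the optimised structure has C7-C5 at 2.29 Å at the transition state. The forecast of 2.20 Å for C7-C5 is 0.09 Å shorter than the calculated value and counts as a hit. The carbon-nitrogen contact comes to N3-C8 at 2.62 Å. The forecast of 2.75 Å for N3-C8 is 0.13 Å longer than the calculated value and counts as a hit. Two further lengths complete the geometry: C7-C5 at 1.42 Å at the product end of the path and N3-C8 at 1.38 Å.

For the electronic side of the saddle point, charges are IAO charges and bond orders are Wiberg bond orders in the IAO basis, at B3LYP-D3(BJ)/def2-SVP. The forming bonds stand at C7-C5 with a bond order of 0.24 at the transition state and N3-C8 with a bond order of 0.13. Within the partners, the computed orders are N4-N3 with a bond order of 1.43, C7-N4 with a bond order of 2.13 and C5-C8 with a bond order of 2.62. In terms of progress, C7-C5 has made 18% of its change in bond order, while N3-C8 has made 10% of its change in bond order. On average the two forming bonds stand at 14% of their change in bond order. The blind forecast that the transition state would be early holds: this is an early transition state. The two forming bonds also receive a joint measure, a synchronicity of 0.74 at the transition state. The path has a single stage, and along the path C7-C5 changes before N3-C8. Motion across the saddle point offers a further view: of the stretching of the two forming bonds in the imaginary mode, C7-C5 makes up 87%.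

Turning to the energies, unless something else is named, barriers are counted from the complex of the two partners and given in electronic energy, in the gas phase, at ωB97M-V/def2-TZVP//B3LYP-D3(BJ)/def2-SVP. The step as a whole comes with a reaction energy of -105.0 kcal/mol between the minima at the two ends of the path, in electronic energy at ωB97M-V/def2-TZVP//B3LYP-D3(BJ)/def2-SVP in the gas phase. The frontier orbitals come next. Partner A has the HOMO of partner A at -5.9 eV at B3LYP-D3(BJ)/def2-SVP and the LUMO of partner A at -1.5 eV at B3LYP-D3(BJ)/def2-SVP. Partner B has the HOMO of partner B at -6.8 eV at B3LYP-D3(BJ)/def2-SVP and the LUMO of partner B at 0.9 eV at B3LYP-D3(BJ)/def2-SVP. Across the two partners, the gap from the HOMO of partner A to the LUMO of partner B at B3LYP-D3(BJ)/def2-SVP, 6.8 eV, is larger than the gap from the HOMO of partner B to the LUMO of partner A at B3LYP-D3(BJ)/def2-SVP, 5.4 eV.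

The climb to the saddle point can then be divided into what each partner pays and what the pair recovers. The electronic distortion energy of partner A at B3LYP-D3(BJ)/def2-SVP in the gas phase, 9.2 kcal/mol, is larger than that of partner B, 4.4 kcal/mol. Against this stands an electronic interaction energy of -9.4 kcal/mol between the two distorted partners at the transition state at B3LYP-D3(BJ)/def2-SVP in the gas phase. The 9.2 kcal/mol of electronic energy to distort partner A, the 4.4 kcal/mol of electronic energy to distort partner B and the electronic interaction energy of -9.4 kcal/mol between them add up to the barrier of 4.2 kcal/mol in electronic energy above the separated molecules at B3LYP-D3(BJ)/def2-SVP in the gas phase.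

One height remains to be stated. The calculation arrives at a barrier of 12.9 kcal/mol above the complex of the two partners, in electronic energy at ωB97M-V/def2-TZVP//B3LYP-D3(BJ)/def2-SVP in the gas phase. The blind forecast of 10.5 kcal/mol for the barrier in electronic energy above the complex of the two partners at ωB97M-V/def2-TZVP//B3LYP-D3(BJ)/def2-SVP in the gas phase lies 2.4 kcal/mol under the calculated value.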